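At the reactant end of the path two separate molecules lie side by side, with every bond as drawn. One is the diazo ester `COC(=O)[CH:4]=[N+:1]=[N-:7]`. In it the carbon C4 bears the methyl ester group and a hydrogen and is joined by a double bond to N1, which carries the formal positive charge. N1 is in turn joined to the terminal nitrogen N7, which carries the formal negative charge. The other molecule is the cyclopropene `C[C:6]1=[CH:8]C1`, a ring of three carbons whose double bond runs from C6, the carbon with the methyl group, to C8, which has only a hydrogen. The product is `COC(=O)[C@H:4]1[N:1]=[N:7][C@@H:8]2C[C@:6]12C`. Comparing the drawings shows what has to happen. C4-C6 forms and N7-C8 forms, so a new ring of five atoms is fused onto the three-membered ring. C4-N1 drops to a single bond and C6-C8 drops to a single bond. The ester-bearing carbon thus ends up next to the methyl-bearing carbon, and the terminal nitrogen ends up on the unsubstituted one. At the saddle point the reacting atoms C4, N1, N7, C8 and C6 form a ring of five atoms, and the ester carbonyl group is s-trans to the reacting C4-N1 double bond.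

Three questions are open. How high is the barrier? Where on the path does the transition state lie? Do the two new bonds close in one stage, or in two?

Two conventions are needed for what comes next. For the energies, the level is B3LYP-D3(BJ)/def2-SVP in the gas phase and the energies are given in electronic energy, unless something else is named; a barrier is counted from the complex of the two partners. For the bonds, by bond order is meant the Wiberg bond order in the IAO basis, by charge the IAO charge.

The place to look at the start of the stretch is the pair of gaps between the two molecules, C4 to C6 and N7 to C8. In the calculation, at 3% of the stretch of the path in which the bonds change the electronic energy at B3LYP-D3(BJ)/def2-SVP in the gas phase is 9.0 kcal/mol above the complex of the two partners, with C4-C6 at 2.66 Å (bond order 0.06), N7-C8 at 2.56 Å (0.06).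

The next thing to look for is the top of the profile. The computed path shows that the transition state lies at 33% of the stretch of the path in which the bonds change. Taking the bonds as the measure, judged by how far the bond changes have come, the transition state is early. As for the two new bonds there, at the transition state, C4-C6 and N7-C8 are about equally far along. The climb to this point comes out as a 16.5 kcal/mol barrier in electronic energy above the complex of the two partners at B3LYP-D3(BJ)/def2-SVP in the gas phase. Single-point energies on the same geometries give an 18.9 kcal/mol barrier in electronic energy above the complex of the two partners at ωB97M-V/def2-TZVP//B3LYP-D3(BJ)/def2-SVP in the gas phase.

Beyond the saddle point the question of stages remains. For the one new bond, C4-C6 reaches half of its change at 48% of the stretch of the path in which the bonds change, and for the other, N7-C8 reaches half of its change at 50% of that stretch. On the profile as a whole, along the path the bonds change in one stage.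

What remains is to look at the same two contacts on the product side, where the five-membered ring is closing. There, at 74% of the stretch of the path in which the bonds change the electronic energy at B3LYP-D3(BJ)/def2-SVP in the gas phase is 10.6 kcal/mol below the complex of the two partners, with C4-C6 at 1.81 Å (bond order 0.81), N7-C8 at 1.86 Å (0.77).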